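Notes to self, drawing first, groups at the reacting atoms in `[CH3:1][OH:5].C/[N:9]=[CH:3]/c1cccc(OC(F)(F)F)c1>>[CH2:1]=[O:5].C[NH:9][CH2:3]c1cccc(OC(F)(F)F)c1`: N9 bears a methyl group, C3 bears a benzene ring, and that ring has a trifluoromethoxy group meta to its link with C3; the oxygen of that group is bonded to the ring, and its carbon bears three fluorines. On the other molecule, C1 bears O5, and O5 bears H5. The step drawn here, read from left to right, is an uncatalysed transfer of two hydrogens from an alcohol to an imine. On the left stand methanol, `[CH3:1][OH:5]`, whose C1 has three hydrogens, H1 among them, and the imine `C/[N:9]=[CH:3]/c1cccc(OC(F)(F)F)c1`, whose C3 has one hydrogen and a double bond to N9. On the right stand formaldehyde, `[CH2:1]=[O:5]`, and the amine `C[NH:9][CH2:3]c1cccc(OC(F)(F)F)c1`. All four molecules are drawn neutral. The two hydrogens leave neighbouring atoms of methanol, C1 and O5, and arrive at neighbouring atoms of the imine, C3 and N9. H1 passes from C1 to C3: H1-C1 breaks and H1-C3 forms. H5 passes from O5 to N9: O5-H5 breaks and H5-N9 forms. C1-O5 rises to a double bond, and C1 ends with two hydrogens. O5 ends with no hydrogen, both of its bonds running to C1. C3-N9 drops to a single bond. C3 then has two hydrogens, the former H1 and its original one. N9 has three single bonds: to C3, to its methyl group and to the former H5. The geometries come from B3LYP-D3(BJ)/def2-SVP and stay the same at both levels; electronic energies in the gas phase are used throughout; by reaction energy is meant the difference between the separate, relaxed molecules of the two sides. For this step the calculation gives a reaction energy of 2.7 kcal/mol at B3LYP-D3(BJ)/def2-SVP and of 3.0 kcal/mol at ωB97M-V/def2-TZVP: a shift of +0.3 kcal/mol. Within the class, over 168 counted steps, the shift has its median at +1.7 kcal/mol; +0.2 kcal/mol to +2.8 kcal/mol holds eight of ten; among those counted, this step lies inside that span. For a further step of this class, its reaction energy at B3LYP-D3(BJ)/def2-SVP plus 1.7 kcal/mol stands for the one at ωB97M-V/def2-TZVP; 1.5 kcal/mol is the margin (how far that span reaches from its median); such a margin covers the move from one level to the other and says nothing of the error left at the second. Applied to this step, the rule turns 2.7 kcal/mol into 4.4 kcal/mol (plus 1.7 kcal/mol); at ωB97M-V/def2-TZVP the calculation gives 3.0 kcal/mol; the two values lie 1.4 kcal/mol apart, inside the margin.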